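`FC(F)(F)[C:5]([CH:7]=[CH2:4])=[O:9].C1C[CH:6]=[CH:8]1`

You have to make C4-C8 and O9-C6 in `FC(F)(F)[C:5]([CH:7]=[CH2:4])=[O:9].C1C[CH:6]=[CH:8]1>>FC(F)(F)[C:5]1=[CH:7][CH2:4][C@@H:8]2CC[C@@H:6]2[O:9]1`, and what do you have to break? As drawn, from left to right, this step is a hetero-Diels-Alder reaction of a heterodiene with an alkene. Start with the heterodiene, `FC(F)(F)[C:5]([CH:7]=[CH2:4])=[O:9]`. What is it? A chain of four atoms, C4, C7, C5 and O9, with a methylene end at C4, one hydrogen on C7, and the trifluoromethyl group on C5, the carbon double-bonded to O9. The alkene is `C1C[CH:6]=[CH:8]1`, cyclobutene: a four-membered carbon ring in which C6 and C8 share the double bond, each with one hydrogen, and two methylene groups complete the ring. Now the answer on breaking: no bond breaks outright. C4-C7, C5-O9 and C8-C6 each drop to a single bond, while C7-C5 rises to a double bond. What is new in the product, `FC(F)(F)[C:5]1=[CH:7][CH2:4][C@@H:8]2CC[C@@H:6]2[O:9]1`? You get a six-membered ring holding O9, fused to the four-membered ring along C8-C6. C6 now bears the ring oxygen, C8 bears the methylene carbon C4, and the trifluoromethyl group stays on C5.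

The two barriers are taken from the separated molecules; one level serves throughout, B3LYP-D3(BJ)/def2-SVP in the gas phase, for geometries and harmonic frequencies too; in this class two molecules meet at the saddle point. Zero-point energy is what a molecule's vibrations keep at absolute zero; a barrier takes in its change from starting point to saddle point. This step's barrier: 8.5 kcal/mol in electronic energy, 10.2 kcal/mol with zero-point energy; the correction is +1.7 kcal/mol. The class is counted over 153 steps: their median correction is +1.7 kcal/mol, and four in five of them fall between +1.4 kcal/mol and +2.0 kcal/mol; the step told here lies inside that range. With only the electronic barrier of a further step in hand: add 1.7 kcal/mol, keep 0.3 kcal/mol as margin; at least four of five counted steps lay inside. Applied here the rule yields 10.2 kcal/mol, the calculation 10.2 kcal/mol; that leaves 0.0 kcal/mol, which is inside the margin.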